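Start with the frontier orbitals, and fix the names of the two molecules as you do: partner A is `C[Se:8]c1ccncc1`, which bears Se8, and partner B is `[O:9]=[C:5]([O:2][OH:6])C(F)(F)F`, which bears O2, C5, O6, H6 and O9. Partner A has the HOMO of partner A at -6.1 eV at B3LYP-D3(BJ)/def2-SVP and the LUMO of partner A at -0.8 eV at B3LYP-D3(BJ)/def2-SVP. Partner B has the HOMO of partner B at -8.7 eV at B3LYP-D3(BJ)/def2-SVP and the LUMO of partner B at -1.7 eV at B3LYP-D3(BJ)/def2-SVP. Which occupied orbital lies closer to which empty one? The gap from the HOMO of partner B to the LUMO of partner A at B3LYP-D3(BJ)/def2-SVP, 7.9 eV, is larger than the gap from the HOMO of partner A to the LUMO of partner B at B3LYP-D3(BJ)/def2-SVP, 4.4 eV.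

Now look at the step itself, as drawn: `C[Se:8]c1ccncc1.FC(F)(F)[C:5](=[O:9])[O:2][OH:6]>>C[Se@@:8](c1ccncc1)=[O:6].FC(F)(F)[C:5]([OH:9])=[O:2]`. As drawn, from left to right, this step is an oxidation of a selenide to the selenoxide by a peracid.

What has to change? Se8 carries a methyl group and a pyridine ring, and in the product it also holds O6, so the Se8-O6 bond forms. On the other molecule, C5 carries the trifluoromethyl group, O2 and O9. O6 is bonded to O2 and H6, and O6-O2 breaks, as does O6-H6. H6 ends up on O9, so the new H6-O9 bond forms. That makes two bonds that form and two that break. Around C5 the drawing changes as well: C5-O9 drops to a single bond and O2-C5 rises to a double bond. This leaves you with some open questions. Does the oxygen reach selenium while the hydrogen stays on O6? How far has each bond come at the saddle point? Which atoms change their charge on the way?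

Go to the saddle point. The optimised structure has 2.44 Å for Se8-O6 and 1.86 Å for H6-O9 and 0.99 Å for O6-H6 and 1.69 Å for O6-O2 at the transition state. Set two of these beside the start of the path, which has an O6-O2 distance of 1.43 Å at the reactant end of the path and an O6-H6 distance of 0.99 Å. Now for the progress of each bond, where the bond orders are of Wiberg's kind, in the IAO basis and the charges are IAO charges, at B3LYP-D3(BJ)/def2-SVP. Se8-O6 has covered 25% of the way to its product bond order at the transition state, and O6-O2 has covered 33% of the way to its product bond order. For the hydrogen, H6-O9 has covered 11% of the way to its product bond order, and O6-H6 has covered -1% of the way to its product bond order. What about the sequence? Along the path Se8-O6 changes before O6-H6, and along the path O6-O2 changes before O6-H6. Along the path H6-O9 and O6-H6 change together. Does the path break up into separate events? In the calculation, along the path the bonds change in one stage. Where does that leave the saddle point between reactant and product? The transition state is early, and the four forming and breaking bonds have made 17% of their change in bond order on average at the transition state.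

And the charges? Se8 carries 0.24 e on Se8 at the reactant end of the path and 0.38 e on Se8 at the transition state. O2 carries -0.16 e on O2 at the reactant end of the path and -0.26 e on O2 at the transition state.

How high is the climb? For this question, unless the sentence names something else, read every energy as electronic energy with zero-point energy at ωB97M-V/def2-TZVP on geometries from B3LYP-D3(BJ)/def2-SVP in the gas phase and every barrier as measured from the separated molecules. The calculation gives a barrier of 7.9 kcal/mol above the separated molecules, in electronic energy with zero-point energy at ωB97M-V/def2-TZVP//B3LYP-D3(BJ)/def2-SVP in the gas phase. And where does the step end? It ends with a reaction energy of -31.9 kcal/mol between the separate, relaxed molecules of the two sides, in electronic energy with zero-point energy at ωB97M-V/def2-TZVP//B3LYP-D3(BJ)/def2-SVP in the gas phase.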